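`C[Si](C)(C)[C:8]#[N+:5][O-:9].O=C[C:1](Cl)=[CH2:6]`

Bonds to make: C8-C6 forms and O9-C1 forms. Nothing as drawn is broken outright. C8-N5 drops to a double bond, and C6-C1 drops to a single bond. N5-O9 stays drawn as a single bond on both sides, so I leave it alone here.

The two starting molecules are `C[Si](C)(C)[C:8]#[N+:5][O-:9]` and `O=C[C:1](Cl)=[CH2:6]`. In the one that carries the trimethylsilyl group, C8 bears the silicon, N5 has the formal positive charge and O9 the formal negative one. In the other molecule, C1 holds the chlorine and the aldehyde group, and C6 is the methylene end. The oxygen goes to the carbon with the two substituents, and C8 goes to the methylene carbon. The product is `C[Si](C)(C)[C:8]1=[N:5][O:9][C@:1](Cl)(C=O)[CH2:6]1`, a five-membered ring as drawn, with C1 now a stereocentre.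

At the saddle point the reacting atoms C8, N5, O9, C1 and C6 form a ring of five atoms, and the aldehyde's carbonyl group is given as s-cis to the reacting C6-C1 double bond. The saddle point and the minima on both sides were optimised once, at B3LYP-D3(BJ)/def2-SVP, and every other level here is a single point on those structures.

Questions for my later self: how high is the barrier at the geometry's own level? What does each of the other three levels give for it? How does the reaction energy come out at each of the four?

Convention before any energy: the level is B3LYP-D3(BJ)/def2-SVP in the gas phase and the energies are given in electronic energy, unless something else is named; a barrier is counted from the separated molecules.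

For the barriers, keeping the structures of the saddle point and of the minima on both sides as B3LYP-D3(BJ)/def2-SVP gave them, the barrier in electronic energy above the separated molecules in the gas phase is 9.7 kcal/mol at B3LYP-D3(BJ)/def2-SVP, 12.7 kcal/mol at B3LYP-D3(BJ)/def2-TZVP, 14.1 kcal/mol at ωB97X-D/def2-SVP and 17.1 kcal/mol at ωB97X-D/def2-TZVP.

Now the reaction energies, same order of levels. The geometry's own level yields a reaction energy of -29.8 kcal/mol in electronic energy between the separate, relaxed molecules of the two sides at B3LYP-D3(BJ)/def2-SVP in the gas phase. Next in the order stands a reaction energy of -26.0 kcal/mol in electronic energy between the separate, relaxed molecules of the two sides at B3LYP-D3(BJ)/def2-TZVP//B3LYP-D3(BJ)/def2-SVP in the gas phase. With the second functional name the calculation has a reaction energy of -34.7 kcal/mol in electronic energy between the separate, relaxed molecules of the two sides at ωB97X-D/def2-SVP//B3LYP-D3(BJ)/def2-SVP in the gas phase. The fourth entry is a reaction energy of -30.9 kcal/mol in electronic energy between the separate, relaxed molecules of the two sides at ωB97X-D/def2-TZVP//B3LYP-D3(BJ)/def2-SVP in the gas phase.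

Then the shifts of the barrier against the geometry's own level, again in that order. Going from B3LYP-D3(BJ)/def2-SVP to B3LYP-D3(BJ)/def2-TZVP//B3LYP-D3(BJ)/def2-SVP, in electronic energy in the gas phase, raises the barrier, counted from the separated molecules, by 3.0 kcal/mol. Going from B3LYP-D3(BJ)/def2-SVP to ωB97X-D/def2-SVP//B3LYP-D3(BJ)/def2-SVP, in electronic energy in the gas phase, raises the barrier, counted from the separated molecules, by 4.4 kcal/mol. Going from B3LYP-D3(BJ)/def2-SVP to ωB97X-D/def2-TZVP//B3LYP-D3(BJ)/def2-SVP, in electronic energy in the gas phase, raises the barrier, counted from the separated molecules, by 7.5 kcal/mol.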